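Which bonds have to be made and which broken in `C[C:4]1(C)[S:2][CH:1]=[CH:9][CH:7]=[C:6]1c1ccccc1>>C[C:4](C)=[C:6](c1ccccc1)/[CH:7]=[CH:9]\[CH:1]=[S:2]`? As drawn, from left to right, this step is a six-electron ring opening of a 2H-thiopyran, in which the bond from sulfur to the saturated ring carbon breaks, to an open-chain thiocarbonyl compound with a cis middle double bond. Take S2-C4: that bond breaks, and no pair of separate atoms becomes newly joined. What does the reactant look like? You have a six-membered ring of S2, C1, C9, C7, C6 and C4, with double bonds at C9-C1 and C6-C7. C4 is the saturated carbon and bears two methyl groups. C6 bears a phenyl group. C1, C9 and C7 each carry one hydrogen. What is new in the product? You now have an open chain in place of the ring. S2-C1 rises to a double bond, and S2 is bonded to C1 alone. C4-C6 rises to a double bond, with the two methyl groups on C4 and the phenyl group on C6. C7-C9 rises to a double bond as well. C9-C1 drops to a single bond, and C6-C7 drops to a single bond.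

Barriers from the reactant at its lowest located minimum, in electronic energy, in the gas phase, on geometries optimised at B3LYP-D3(BJ)/def2-SVP. +0.2 kcal/mol: by so much this step's barrier moves from B3LYP-D3(BJ)/def2-SVP, 22.6 kcal/mol, to B3LYP-D3(BJ)/def2-TZVP, 22.8 kcal/mol. In its class 290 steps are computed alike, median move +0.3 kcal/mol; eight of ten of those steps lie between +0.1 kcal/mol and +0.7 kcal/mol: this step lies inside that span. In the median the class hardly moves, by +0.3 kcal/mol: what matters is the allowance; for a next step of this class computed alike, add the class's median to its barrier at B3LYP-D3(BJ)/def2-SVP and allow 0.4 kcal/mol either way for the barrier at B3LYP-D3(BJ)/def2-TZVP: no fewer than eight of ten counted steps lay within the allowance. Before anything is added, this step's two barriers stand 0.2 kcal/mol apart; the sum with the median is 22.9 kcal/mol, 0.1 kcal/mol the distance left: within the allowance. This step belongs to the 290 steps counted. On the same geometries the more reliable ωB97M-V/def2-TZVP gives this step a barrier of 30.7 kcal/mol.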